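`c1cc([C@@H:7]2[CH:1]=[CH:8][CH2:6][CH:4]=[CH:11]2)ccn1`

Two bonds have to break, H7-C7 and C6-H6, and one has to form, H7-H6. In `c1cc([C@@H:7]2[CH:1]=[CH:8][CH2:6][CH:4]=[CH:11]2)ccn1`, C7 carries the pyridine ring and H7, and C6, across the carbocycle from it, carries H6. The carbocycle holds the double bonds C1-C8 and C4-C11. Losing both hydrogens turns it into the benzene ring of `[cH:6]1[cH:8][cH:1][c:7](-c2ccncc2)[cH:11][cH:4]1`: the ring bonds C7-C1, C7-C11, C8-C6 and C6-C4 gain double-bond character, and C1-C8 and C4-C11 end as bonds of that benzene ring.

The saddle point of this step and the minima on both sides were optimised at B3LYP-D3(BJ)/def2-SVP, and every other level enters as a single point on those structures. What does each of these levels do to the barrier? How high is the barrier at each? And what reaction energy belongs to each, with which sign?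

Barriers are counted from the reactant at its lowest located minimum; unless something else is named they are given in electronic energy, in the gas phase, at B3LYP-D3(BJ)/def2-SVP. The shifts come first. Two of the single-point levels share a functional and differ in basis set. For the first of these, going from B3LYP-D3(BJ)/def2-SVP to M06-2X/6-311+G(d,p)//B3LYP-D3(BJ)/def2-SVP, in electronic energy in the gas phase, raises the barrier, counted from the reactant at its lowest located minimum, by 4.1 kcal/mol. For its partner, going from B3LYP-D3(BJ)/def2-SVP to M06-2X/def2-TZVP//B3LYP-D3(BJ)/def2-SVP, in electronic energy in the gas phase, raises the barrier, counted from the reactant at its lowest located minimum, by 3.8 kcal/mol. A different functional comes next: going from B3LYP-D3(BJ)/def2-SVP to PBE0-D3(BJ)/def2-TZVP//B3LYP-D3(BJ)/def2-SVP, in electronic energy in the gas phase, moves the barrier, counted from the reactant at its lowest located minimum, by 0.7 kcal/mol, which counts as about the same. Another one, on the same basis set, brings this shift: going from B3LYP-D3(BJ)/def2-SVP to ωB97M-V/def2-TZVP//B3LYP-D3(BJ)/def2-SVP, in electronic energy in the gas phase, raises the barrier, counted from the reactant at its lowest located minimum, by 3.4 kcal/mol. The remaining level uses the basis set of the optimisation, and here going from B3LYP-D3(BJ)/def2-SVP to ωB97X-D/def2-SVP//B3LYP-D3(BJ)/def2-SVP, in electronic energy in the gas phase, raises the barrier, counted from the reactant at its lowest located minimum, by 4.9 kcal/mol.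

Now the barriers themselves, beginning at the level of the optimisation. In the calculation, the barrier in electronic energy above the reactant at its lowest located minimum in the gas phase, always with the saddle point and the minima on both sides as optimised at B3LYP-D3(BJ)/def2-SVP, comes to 45.3 kcal/mol at B3LYP-D3(BJ)/def2-SVP, 49.4 kcal/mol at M06-2X/6-311+G(d,p), 49.1 kcal/mol at M06-2X/def2-TZVP, 44.6 kcal/mol at PBE0-D3(BJ)/def2-TZVP, 48.7 kcal/mol at ωB97M-V/def2-TZVP and 50.2 kcal/mol at ωB97X-D/def2-SVP.

The reaction energy compares the starting molecule with the two products, `c1ccc(-c2ccncc2)cc1` and dihydrogen. The optimisation level itself yields a reaction energy in electronic energy between the separate, relaxed molecules of the two sides at B3LYP-D3(BJ)/def2-SVP in the gas phase that comes to -5.2 kcal/mol. The two single points that share a functional yield a reaction energy in electronic energy between the separate, relaxed molecules of the two sides at M06-2X/6-311+G(d,p)//B3LYP-D3(BJ)/def2-SVP in the gas phase that comes to -2.5 kcal/mol and a reaction energy in electronic energy between the separate, relaxed molecules of the two sides at M06-2X/def2-TZVP//B3LYP-D3(BJ)/def2-SVP in the gas phase that comes to -3.6 kcal/mol. The next single point brings a reaction energy in electronic energy between the separate, relaxed molecules of the two sides at PBE0-D3(BJ)/def2-TZVP//B3LYP-D3(BJ)/def2-SVP in the gas phase that comes to -2.3 kcal/mol. Then comes a reaction energy in electronic energy between the separate, relaxed molecules of the two sides at ωB97M-V/def2-TZVP//B3LYP-D3(BJ)/def2-SVP in the gas phase that comes to -1.7 kcal/mol. The final single point gives a reaction energy in electronic energy between the separate, relaxed molecules of the two sides at ωB97X-D/def2-SVP//B3LYP-D3(BJ)/def2-SVP in the gas phase that comes to 0.1 kcal/mol.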